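Here is the reaction on the board today: `[CH:3](=[CH:1]\C(=O)c1sccc1)/c1c2ccccc2c(O)cc1.[CH:5]1=[CH:8]C[CH:6]=[CH:9]1.c1c(cc(cc1C(F)(F)F)NC(NC1CCCCC1)=S)C(F)(F)F>>c1cc(sc1)C(=O)[C@H:1]1[C@H:3](c2c3c(c(O)cc2)cccc3)[C@H:6]2C[C@@H:8]1[CH:5]=[CH:9]2.C1CCCC(NC(=S)Nc2cc(C(F)(F)F)cc(c2)C(F)(F)F)C1`. What comes to mind first when you see it? The forecaster thought that the thiourea would stay unchanged overall. It reasoned that the two nitrogen-hydrogen groups of the thiourea would hold the carbonyl oxygen, and that the alkene would become a stronger acceptor. This is a Diels-Alder reaction of an unsaturated carbonyl compound with a thiourea beside it. The bonds that form are C3-C6 and C1-C8. The forecaster saw the structures, the bonds that change, the method and what was asked, and no number.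

Which of those two bonds should you look at hardest? The forecaster reasoned that the thienyl ketone would polarize the alkene, with C3 as the electrophilic end. It expected C3 to carry the larger lobe of the acceptor orbital, so that C6 would bond to C3 ahead of C8 bonding to C1. It expected a transition state with C3-C6 clearly shorter than C1-C8. Binding at the carbonyl should increase that imbalance, the forecaster argued. The forecaster also thought that the large hydroxynaphthyl group on C3 would work against the imbalance. It reasoned that the ring of that group would donate into the beta position, and that C3 would become less electrophilic. It concluded that the imbalance would be moderate.

How high should the barrier be? The forecaster pictured the diene stacked on the rings, with the thiourea bound. It reasoned that the barrier would include no gain from bringing the partners together, and that it would also pay for losing those contacts. It judged that the aryl group on C3 and the loss of extended conjugation would raise the barrier, and that thiourea activation would lower it again.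

Now for the calculation. The energies and geometries were taken from OrbMol v2 (a neural network potential). The potential was trained to match ωB97M-V with def2-TZVPD. A small network taught on related steps at the potential's target DFT level corrected geometries and energies alike. Gas-phase electronic energy is meant, counted from the path's first minimum; in that minimum the molecules lie together as a single complex. The step as a whole comes with a -20.9 kcal/mol reaction energy between the path's two minima, the products lying together as one complex. And what is the barrier? The computation finds a barrier that comes to 18.1 kcal/mol. The blind forecast of 21.0 kcal/mol for the barrier lies 2.9 kcal/mol over the calculated value. The barrier counts from a single arrangement and conformer of the partners, and a lower one is not ruled out.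

What do the bonds look like at the top of that climb? The bond orders are Wiberg values, computed with GFN2-xTB. The two forming bonds show a C3-C6 bond order of 0.35 at the saddle and a C1-C8 bond order of 0.24. Between the alkene carbons you find a C1-C3 bond order of 1.38. The diene carbons give a C6-C9 bond order of 1.44, a C9-C5 bond order of 1.39 and a C5-C8 bond order of 1.50.

You want a scale for the distances, so look at the finished bonds: a C3-C6 distance of 1.57 Å at the end of the path and a C1-C8 distance of 1.58 Å in the path's last minimum. Now the saddle point, one bond at a time. The computed structure has C3-C6 measuring 2.12 Å in the transition state. The guess of 2.08 Å for C3-C6 is 0.04 Å shorter than the calculated value. And the other bond? Here you read a C1-C8 distance of 2.33 Å in the transition structure. The forecast of 2.45 Å for C1-C8 is 0.12 Å longer than the calculated value. The drawing leaves out a hydrogen bond from a hydrogen on nitrogen of the aryl cyclohexyl thiourea to a carbonyl oxygen, present at all three points. The drawing leaves out a hydrogen bond from another hydrogen on nitrogen of the aryl cyclohexyl thiourea to a carbonyl oxygen, present at all three points. The carbonyl group on the alkene lies away from the diene (exo), and the other approach is not told here.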